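How high is the barrier of the step `O=S1(c2c(ccc([c:1]2[O-:3])NC(=O)Nc2ccc(cc2Cl)Cl)CCC1)=O.C[CH2:4][Br:5]>>C1c2ccc([c:1]([O:3][CH2:4]C)c2S(=O)(=O)CC1)NC(=O)Nc1ccc(Cl)cc1Cl.[Br-:5]`, and how long are O3-C4 and C4-Br5 at its transition state?

The forecaster pictured O3 attacking C4 from the back to expel bromide. It thought that O3 would be a poor nucleophile for an anion. It reasoned that the negative charge on O3 would spread into the ring and should be further stabilised by the neighbouring sulfone group. The forecaster expected the urea hydrogen to give O3 an internal contact, and it expected that contact to weaken as charge drained from the oxygen. It thought the dichlorophenyl urea would add acidity to that hydrogen. It reasoned that all of this would lower the energy of the oxide, and that it would raise the barrier compared with a simple phenoxide. The methyl branch on C4 should add some hindrance. The forecaster argued that contacts holding the two partners together would be lost on reaching the transition state, and that this would add to the barrier. The forecaster reasoned that the stabilised oxide would make the reaction less exothermic, so the transition state should lie somewhat later. It expected C4-Br5 to be stretched with bromide departure advanced, and it expected O3-C4 to remain beyond a normal ether bond.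

As drawn, the substrate bears its negative charge on O3, which is bonded to C1 of the benzene ring. C4 is the methylene carbon of the bromoethane and carries Br5. O3-C4 forms and C4-Br5 breaks.

As drawn, the step is an SN2 attack on an alkyl halide by an aryloxide.

Energies and structures were taken from a neural network potential, OrbMol v2. For the energies, the scale is gas-phase electronic energy, from the two partners' complex, save where noted.

The computation yields a barrier of 21.9 kcal/mol. The blind guess of 23.0 kcal/mol for the barrier lies 1.1 kcal/mol over the calculated value. One starting conformer underlies the barrier.

On the bonds at the saddle point, GFN2-xTB supplied both the charges and the Wiberg bond orders. The computed structure has an O3-C4 bond order of 0.35 at the saddle, a C4-Br5 bond order of 0.45 and a C1-O3 bond order of 1.30. Its geometry around the central carbon shows O3-C4-Br5 at 160° in the transition structure.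

Now the lengths, with the carbon-bromine bond taken up next. The reactant has C4-Br5 at 1.98 Å at the reactant end of the path, and the saddle point has a C4-Br5 distance of 2.58 Å at the saddle. The forecast of 2.42 Å for C4-Br5 is 0.16 Å shorter than the calculated value.

The new ether bond appears in the product with O3-C4 of length 1.45 Å at the end of the path, and the saddle point has O3-C4 at 1.97 Å at the saddle. The guess of 1.97 Å for O3-C4 is exactly the calculated value. The potential imitates ωB97M-V/def2-TZVPD.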